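The step `O=C1CC/[N+:2](=[CH:4]\C2CCC2)[N-:3]1.[CH2:8]=[O:6]>>O=C1CC[N:2]2[C@@H:4](C3CCC3)[CH2:8][O:6][N:3]12` needs two new bonds, C4-C8 and N3-O6. C4 carries the cyclobutyl group and is doubly bonded to N2, while C8 is doubly bonded to O6. C4-N2 drops to a single bond, and C8-O6 drops to a single bond. N2 and N3 are neighbours in a five-membered ring, with the formal positive charge on N2 and the formal negative charge on N3. The new bonds close a second five-membered ring of N2, C4, C8, O6 and N3.

The step drawn here, read from left to right, is a 1,3-dipolar cycloaddition of an azomethine imine to a carbonyl group. This way round is one of two ways in which these two partners could add; calculation alone does not settle which way such partners take in an experiment.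

The saddle point and the minima on both sides were optimised at B3LYP-D3(BJ)/def2-SVP, and each further level is a single point on those structures. How high is the barrier, what is the reaction energy, and how far do these two numbers differ from level to level?

Throughout, unless something else is named, barriers are counted from the separated molecules and given in electronic energy, in the gas phase, at B3LYP-D3(BJ)/def2-SVP. The optimised structures give a barrier that comes to 11.7 kcal/mol in electronic energy above the separated molecules at B3LYP-D3(BJ)/def2-SVP in the gas phase. The step itself carries a reaction energy that comes to 7.3 kcal/mol in electronic energy between the separate, relaxed molecules of the two sides at B3LYP-D3(BJ)/def2-SVP in the gas phase.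

What does M06-2X/6-311+G(d,p) make of the saddle point? A single point yields a barrier that comes to 15.9 kcal/mol in electronic energy above the separated molecules at M06-2X/6-311+G(d,p)//B3LYP-D3(BJ)/def2-SVP in the gas phase. Put as a shift, in electronic energy in the gas phase, the change from B3LYP-D3(BJ)/def2-SVP to M06-2X/6-311+G(d,p)//B3LYP-D3(BJ)/def2-SVP raises the barrier, counted from the separated molecules, by 4.2 kcal/mol. For the two sides of the step, the calculation has a reaction energy that comes to 5.3 kcal/mol in electronic energy between the separate, relaxed molecules of the two sides at M06-2X/6-311+G(d,p)//B3LYP-D3(BJ)/def2-SVP in the gas phase.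

The basis set is the next thing to change, with M06-2X/def2-TZVP as the new level. Here the saddle point stands at a barrier that comes to 17.9 kcal/mol in electronic energy above the separated molecules at M06-2X/def2-TZVP//B3LYP-D3(BJ)/def2-SVP in the gas phase. As a shift, in electronic energy in the gas phase, the change from B3LYP-D3(BJ)/def2-SVP to M06-2X/def2-TZVP//B3LYP-D3(BJ)/def2-SVP raises the barrier, counted from the separated molecules, by 6.2 kcal/mol. The two sides are separated by a reaction energy that comes to 6.3 kcal/mol in electronic energy between the separate, relaxed molecules of the two sides at M06-2X/def2-TZVP//B3LYP-D3(BJ)/def2-SVP in the gas phase.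

What happens with ωB97X-D/6-311+G(d,p)? This single point brings a barrier that comes to 14.3 kcal/mol in electronic energy above the separated molecules at ωB97X-D/6-311+G(d,p)//B3LYP-D3(BJ)/def2-SVP in the gas phase. Counted as a shift, in electronic energy in the gas phase, the change from B3LYP-D3(BJ)/def2-SVP to ωB97X-D/6-311+G(d,p)//B3LYP-D3(BJ)/def2-SVP raises the barrier, counted from the separated molecules, by 2.6 kcal/mol. The step then comes with a reaction energy that comes to 6.3 kcal/mol in electronic energy between the separate, relaxed molecules of the two sides at ωB97X-D/6-311+G(d,p)//B3LYP-D3(BJ)/def2-SVP in the gas phase.

And with ωB97X-D/def2-TZVP? The saddle point now has a barrier that comes to 16.3 kcal/mol in electronic energy above the separated molecules at ωB97X-D/def2-TZVP//B3LYP-D3(BJ)/def2-SVP in the gas phase. In the same terms, in electronic energy in the gas phase, the change from B3LYP-D3(BJ)/def2-SVP to ωB97X-D/def2-TZVP//B3LYP-D3(BJ)/def2-SVP raises the barrier, counted from the separated molecules, by 4.6 kcal/mol. The step has a reaction energy that comes to 7.0 kcal/mol in electronic energy between the separate, relaxed molecules of the two sides at ωB97X-D/def2-TZVP//B3LYP-D3(BJ)/def2-SVP in the gas phase.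

One level remains, ωB97M-V/def2-TZVP. On the structures from the optimisation, it assigns a barrier that comes to 15.2 kcal/mol in electronic energy above the separated molecules at ωB97M-V/def2-TZVP//B3LYP-D3(BJ)/def2-SVP in the gas phase. Written as a shift, in electronic energy in the gas phase, the change from B3LYP-D3(BJ)/def2-SVP to ωB97M-V/def2-TZVP//B3LYP-D3(BJ)/def2-SVP raises the barrier, counted from the separated molecules, by 3.5 kcal/mol. For the two sides, this last single point leaves a reaction energy that comes to 3.5 kcal/mol in electronic energy between the separate, relaxed molecules of the two sides at ωB97M-V/def2-TZVP//B3LYP-D3(BJ)/def2-SVP in the gas phase.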